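I read the bonds off the drawing, `CO/[C:3](=[N:1]\C)[N-:4][N+:8]#[C:7]c1ccc(C#N)cc1>>CO[c:3]1[n:1](C)[c:7](-c2ccc(C#N)cc2)[n:8][n:4]1`: C7-N1 has to form, and none has to break outright. The step drawn here, read from left to right, is a ring closure of an N-imidoyl nitrile imine to a 4H-1,2,4-triazole. The neighbouring bonds change type as well. C7-N8 drops from a triple to a double bond. C3-N1 drops to a single bond. N4-C3 rises to a double bond.

Now the surroundings. C7 carries a phenyl ring with a cyano group on it. N1 carries a methyl group. C3 carries a methoxy group. N4 bears the formal minus charge and N8 the formal plus charge. The atoms N1, C3, N4, N8 and C7 make up one chain, and joining its ends closes the ring. The product ring has five atoms.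

That leaves me with open questions. How close are C7 and N1 at the saddle point? How far has each bond changed by then? Does charge pass between the two ends? How high is the climb, and where does it end?

I take the gap between the two ends. The optimised structure has a C7-N1 distance of 2.47 Å at the transition state. I set beside it a C7-N1 distance of 1.39 Å at the product end of the path.

Next I want the bonds in numbers. The bond orders are of Wiberg's kind, in the IAO basis and the charges are IAO charges, at B3LYP-D3(BJ)/def2-SVP. The new bond stands at a bond order of 0.17 for C7-N1 at the transition state, and C7-N1 has covered 12% of the way to its product bond order. Around the chain I read a bond order of 2.18 for C7-N8, a bond order of 1.66 for C3-N1 and a bond order of 1.11 for N4-C3.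

What about charge at the two ends? At the carbon end I compare 0.09 e on C7 at the reactant end of the path with 0.15 e on C7 at the transition state. At the nitrogen end I compare -0.40 e on N1 at the reactant end of the path with -0.38 e on N1 at the transition state.

Where on the path does that put me? This is an early transition state.

Now the height of the climb. Unless something else is named, barriers are counted from the reactant at its lowest located minimum and given in electronic energy with zero-point energy, in the gas phase, at ωB97M-V/def2-TZVP//B3LYP-D3(BJ)/def2-SVP. The calculation gives a barrier that comes to 4.5 kcal/mol in electronic energy with zero-point energy above the reactant at its lowest located minimum at ωB97M-V/def2-TZVP//B3LYP-D3(BJ)/def2-SVP in the gas phase.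

What does a surrounding continuum do to it? Going from the gas phase to the SMD (solvation model based on density) continuum model of acetonitrile at B3LYP-D3(BJ)/def2-SVP, in electronic energy, raises the barrier, counted from the reactant at its lowest located minimum, by 1.6 kcal/mol. And with toluene? Going from the gas phase to the SMD (solvation model based on density) continuum model of toluene at B3LYP-D3(BJ)/def2-SVP, in electronic energy, moves the barrier, counted from the reactant at its lowest located minimum, by 0.9 kcal/mol: the two values count as about the same.

Last, I ask where the step ends. The calculation ends it with a -57.1 kcal/mol reaction energy in electronic energy with zero-point energy between the reactant and the product, each at its lowest located minimum at ωB97M-V/def2-TZVP//B3LYP-D3(BJ)/def2-SVP in the gas phase.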